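To the forecaster, the first thing to notice on seeing `C[CH2:1][CH2:8][OH:4]` and `[O:3]=[CH:2]NO` side by side was that the carbon to be handed over is a plain saturated one. The forecaster reasoned that C1 carries no group that could steady it between its old partner C8 and its new partner C2, and that it would have to take on carbanion-like character there. It reasoned further that the carbonyl carbon C2 would be a poor place for such a carbon to attach, since the neighbouring nitrogen should make it less electrophilic. The forecaster concluded that the barrier should be very high. On geometry, the forecaster judged the breaking of the carbon-carbon bond to be the hard event and expected C8-C1 to be strongly stretched at the transition state. The proton was thought to be mobile once charge builds up, so H4 should lie largely on O3 and O4-H4 should be stretched beyond its bonded length. With both breaking bonds pictured in this way, the forecaster judged the transition state to be late.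

The drawn structures themselves say the following. In the labelled reaction, `C[CH2:1][CH2:8][OH:4].ON[CH:2]=[O:3]>>[O:4]=[CH2:8].C[CH2:1][CH:2](NO)[OH:3]`, two bonds form and two break. C1-C2 forms and H4-O3 forms, while C8-C1 breaks and O4-H4 breaks. C8-O4 rises to a double bond in the product `[CH2:8]=[O:4]`, and C2-O3 drops to a single bond in the product `C[CH2:1][CH:2]([OH:3])NO`. The reacting atoms C1, C8, O4, H4, O3 and C2 form a ring of six atoms at the transition state.

The saddle point and the energies are the RGD1 data set's: electronic energies at B3LYP-D3/TZVP in the gas phase, each side as the set optimised it, each molecule on its own. The set assigned the saddle point to this reaction with a trained classifier and reports no path followed from it at a DFT level. Bond orders (Wiberg, IAO basis) and IAO charges are ours, at B3LYP-D3(BJ)/def2-SVP on the set's geometries.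

The carbon-carbon bond that breaks is taken up at the saddle point, where the optimised geometry has a C8-C1 distance of 2.29 Å at the transition state. On this distance, the forecast of 2.10 Å for C8-C1 was 0.19 Å too short. Its counterpart on the forming side appears in the same structure as a C1-C2 distance of 2.26 Å. For the hydrogen between the two oxygens, the geometry shows an O4-H4 distance of 1.27 Å and an H4-O3 distance of 1.13 Å. The forecast of 1.40 Å for O4-H4 was 0.13 Å too long, which counts as a hit.

The bond orders describe the same picture in another currency. For the two breaking bonds, the bond order of C8-C1 at the transition state, 0.38, and that of O4-H4, 0.36, are about the same. For the two forming bonds, the bond order of C1-C2 at the transition state, 0.39, is smaller than that of H4-O3, 0.50. The two carbon-oxygen bonds of the ring stand between single and double: the analysis finds C8-O4 with a bond order of 1.50 at the transition state and C2-O3 with a bond order of 1.31.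

Expressed as shares of each bond's change between reactant and product, C8-C1 has made 62% of its change in bond order, and C1-C2 has made 40% of its change in bond order. Around the hydrogen, O4-H4 has made 59% of its change in bond order, and H4-O3 has made 58% of its change in bond order. Between the two bonds at C1, at the transition state, C8-C1 is further along than C1-C2. Over the whole ring, on average the four forming and breaking bonds stand at 55% of their change in bond order at the transition state. As to where the saddle point stands between the two sides, the blind forecast that the transition state would be late does not hold: the transition state is central.

The energies come next. Between the two sides the calculation gives a reaction energy of 17.6 kcal/mol. For the back reaction there is a reverse barrier above the separate products that comes to 54.7 kcal/mol. In the forward direction the saddle point represents a 72.3 kcal/mol barrier above the separate reactants. Set against this value, the blind forecast of 85.0 kcal/mol for the barrier was 12.7 kcal/mol too high.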